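Let us start with what stands on the board. The reactant `COC[C@@H:1]1[O:3][CH2:4]1` is a ring of three atoms: C1, O3 and C4. C1 bears the hydrogen H1 and, outside the ring, a methoxymethyl group. C4 is a plain methylene end, bonded to C1 and to O3. The product `COC[C-:1]=[O+:3][CH3:4]` is an open chain, drawn with a formal negative charge on C1 and a formal positive charge on O3.

Now the bonds. C1-C4 breaks, and with that the ring is gone. C1-H1 breaks as well. C4-H1 forms, so C4 ends as a methyl group on O3. C1-O3 rises to a double bond in the drawing. The three reacting atoms C1, C4 and H1 make up a small ring of their own at the transition state.

What would we expect from the structures alone? A forecaster who saw no number reasoned that opening the ring at the carbon-carbon bond should be the natural opening move. It pictured charge building up on the two carbons on either side of O3 once the ring had opened. The hydrogen would then shift across to the neighbouring carbon, and the forecaster thought that this shift should be easy with the ring gone. It therefore expected the carbon-carbon bond to change clearly before the bonds to hydrogen. The forecaster expected a single saddle point lying late on the path, with the hydrogen already partly across, and it expected a second phase behind the saddle in which the hydrogen would finish its move. On the height of the climb, the forecaster argued that the barrier should exceed the cost of leaving a divalent carbon behind, and that the methoxymethyl group would give only weak help.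

Before we walk the path, two conventions. For the energies, what follows is electronic energy at B3LYP-D3(BJ)/def2-SVP in the gas phase wherever nothing else is named, with each barrier counted from the minimum at the reactant end of the path. For the bonds, the bond orders are of Wiberg's kind, in the IAO basis and the charges are IAO charges.

Where does H1 stand between its two carbons at the top, and what is left of the ring bond there? The calculation gives that at 49% of the stretch of the path in which the bonds change the electronic energy at B3LYP-D3(BJ)/def2-SVP in the gas phase is 79.0 kcal/mol above the minimum at the reactant end of the path, with C4-H1 at 1.23 Å (bond order 0.56), C1-H1 at 1.44 Å (0.33), C1-C4 at 1.84 Å (0.46). According to the calculation, the transition state lies at 49% of the stretch of the path in which the bonds change. On its position: the blind forecast that the transition state would be late holds: judged by how far the bond changes have come, the transition state is late.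

How high is that? The calculation gives a barrier of 79.0 kcal/mol in electronic energy above the minimum at the reactant end of the path at B3LYP-D3(BJ)/def2-SVP in the gas phase. On the same geometries it gives a barrier of 76.9 kcal/mol in electronic energy above the minimum at the reactant end of the path at ωB97M-V/def2-TZVP//B3LYP-D3(BJ)/def2-SVP in the gas phase. On this number: the blind forecast of 68.0 kcal/mol for the barrier in electronic energy above the minimum at the reactant end of the path at B3LYP-D3(BJ)/def2-SVP in the gas phase came out 11.0 kcal/mol too low.

Next we ask about the sequence of the bond changes. According to the calculation, C1-H1 reaches half of its change at 41% of the stretch of the path in which the bonds change, and C1-C4 reaches half of its change at 43% of that stretch. For the new bond, C4-H1 reaches half of its change at 44% of that stretch. On the sequence: the blind forecast that C1-C4 would change before C1-H1 along the path stays open: the calculation does not settle it.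

Now we go on toward the product end and look at the same three distances once again, and at the energy that goes with them. There the calculation gives that at 97% of the stretch of the path in which the bonds change the electronic energy at B3LYP-D3(BJ)/def2-SVP in the gas phase is 73.1 kcal/mol above the minimum at the reactant end of the path, with C4-H1 at 1.11 Å (bond order 0.90), C1-H1 at 2.01 Å (0.04), C1-C4 at 2.08 Å (0.15).

What remains is the shape of the path as a whole: the blind forecast that the path would run in two stages does not hold: the path runs in one stage.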